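What did the forecaster have to go on? Only the two drawn molecules, the list of bonds that change, and the method that was to be applied. It had no geometry, no energy and no charge of any kind. To name the players, partner A is `N#CC[N:3]=[N+:2]=[N-:9]`, which bears N2, N3 and N9, and partner B is `C/[CH:1]=[CH:8]/[N+](=O)[O-]`, which bears C1 and C8. In partner A the nitrogen N3 bears the cyanomethyl group, N2 sits in the middle of the chain of three nitrogens, and N9 is its free end. In partner B the carbon C1 bears the methyl group and C8 bears the nitro group. On the way to the product `C[C@@H:1]1[C@@H:8]([N+](=O)[O-])[N:9]=[N:2][N:3]1CC#N`, N3-C1 forms and N9-C8 forms, so a ring of five atoms closes. In the drawn product C1-C8 drops to a single bond, and so does N2-N3.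

The forecaster reasoned that the nitro group would pull electrons out of the double bond and make C1 the carbon open to attack. It thought that C8 would be shielded by the nitro group it bears. The forecaster therefore expected N3-C1 to be the tighter of the two contacts at the transition state, and it expected N9-C8 to be the more stretched one. It argued that the free end of the nitrogen chain would commit only once the other contact had set up the geometry. For the barrier, the forecaster reasoned that the cyanomethyl group would draw density away from N3 and so add something to the climb. It thought that the cost of bringing two molecules into one arrangement would add to it as well. The transition state itself was expected to be central on the way from reactants to product.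

Now to the optimised saddle point, where the reacting atoms form a ring of five atoms and the path runs in one stage. Start with the contact at the methyl-bearing carbon: the structure has N3-C1 at 2.02 Å at the transition state, against N3-C1 at 1.47 Å at the product end of the path. The blind forecast of 2.05 Å for N3-C1 at the transition state was 0.03 Å too long, which counts as a hit. At the nitro-bearing carbon the geometry shows N9-C8 at 2.22 Å, and the finished ring has N9-C8 at 1.47 Å at the product end of the path. On this second distance, the blind forecast of 2.35 Å for N9-C8 at the transition state was 0.13 Å too long, which counts as a hit.

How far along is the bonding at this point? A word on terms is needed here: by bond order is meant the Wiberg bond order in the IAO basis, by charge the IAO charge, at B3LYP-D3(BJ)/def2-SVP. Counted this way, N3-C1 has covered 42% of the way to its product bond order at the transition state, and N9-C8 has covered 32% of the way to its product bond order. The old multiple bonds can be asked the same thing, and the calculation finds a bond order of 1.44 for C1-C8 and a bond order of 2.18 for N2-N9. For the pair of new bonds, on average the two forming bonds stand at 37% of their change in bond order. As to where the saddle point lies on the path, the blind forecast that the transition state would be central does not hold: the saddle point is early.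

That leaves the energies, and a convention comes with them: unless something else is named, an energy here is a free energy (harmonic, 1 M) at ωB97X-D/def2-TZVP on geometries from B3LYP-D3(BJ)/def2-SVP in the gas phase, and a barrier is counted from the complex of the two partners. The ring closure ends with a reaction energy of -14.8 kcal/mol in free energy (harmonic, 1 M) between the minima at the two ends of the path at ωB97X-D/def2-TZVP//B3LYP-D3(BJ)/def2-SVP in the gas phase. The climb to the saddle point comes out as a 28.1 kcal/mol barrier in free energy (harmonic, 1 M) above the complex of the two partners at ωB97X-D/def2-TZVP//B3LYP-D3(BJ)/def2-SVP in the gas phase. The blind forecast of 23.0 kcal/mol for the barrier in free energy (harmonic, 1 M) above the complex of the two partners at ωB97X-D/def2-TZVP//B3LYP-D3(BJ)/def2-SVP in the gas phase was 5.1 kcal/mol too low.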